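`CCOc1cccc(-[n:4]2[n:1][n:5][c:8](C)[n:3]2)c1`

The ring as drawn has five atoms: N4, N1, N5, C8 and N3. N4 carries an aryl ring with an ethoxy group meta to N4, C8 carries a methyl group, and N3 stands between N4 and C8. N1 and N5 bear no substituent. The step is drawn as `CCOc1cccc(-[n:4]2[n:1][n:5][c:8](C)[n:3]2)c1>>CCOc1cccc([N-:4][N+:3]#[C:8]C)c1.[N:1]#[N:5]`. The step drawn here, read from left to right, is a loss of dinitrogen from a 2,5-disubstituted tetrazole to a nitrile imine. Two bonds break, C8-N5 and N4-N1, and N1 and N5 leave as a separate molecule with a triple bond between them. In the organic product, N3 is drawn with a positive charge and a triple bond to C8, and N4 with a negative charge and a single bond to N3. The saddle point and the minima on both sides were optimised at B3LYP-D3(BJ)/def2-SVP in gas phase, and every other level here is a single point on those structures. What barrier does the level of the geometry give, and what reaction energy? What does each other level give for the same saddle point and the same minima? Unless something else is named, an energy here is an electronic energy at B3LYP-D3(BJ)/def2-SVP in the gas phase, and a barrier is counted from the minimum at the reactant end of the path. For this step the calculation finds a 39.7 kcal/mol barrier in electronic energy above the minimum at the reactant end of the path at B3LYP-D3(BJ)/def2-SVP in the gas phase. With it comes a reaction energy of 18.9 kcal/mol in electronic energy between the minima at the two ends of the path at B3LYP-D3(BJ)/def2-SVP in the gas phase. The next two levels change the basis set alone. The first of them yields a 39.0 kcal/mol barrier in electronic energy above the minimum at the reactant end of the path at B3LYP-D3(BJ)/6-31G(d)//B3LYP-D3(BJ)/def2-SVP in the gas phase. Beside that barrier stands a reaction energy of 20.7 kcal/mol in electronic energy between the minima at the two ends of the path at B3LYP-D3(BJ)/6-31G(d)//B3LYP-D3(BJ)/def2-SVP in the gas phase. Going from B3LYP-D3(BJ)/def2-SVP to B3LYP-D3(BJ)/6-31G(d)//B3LYP-D3(BJ)/def2-SVP, in electronic energy in the gas phase, moves the barrier, counted from the minimum at the reactant end of the path, by 0.7 kcal/mol, which counts as about the same. The second yields a 36.3 kcal/mol barrier in electronic energy above the minimum at the reactant end of the path at B3LYP-D3(BJ)/def2-TZVP//B3LYP-D3(BJ)/def2-SVP in the gas phase. Its companion is a reaction energy of 13.5 kcal/mol in electronic energy between the minima at the two ends of the path at B3LYP-D3(BJ)/def2-TZVP//B3LYP-D3(BJ)/def2-SVP in the gas phase. Going from B3LYP-D3(BJ)/def2-SVP to B3LYP-D3(BJ)/def2-TZVP//B3LYP-D3(BJ)/def2-SVP, in electronic energy in the gas phase, lowers the barrier, counted from the minimum at the reactant end of the path, by 3.4 kcal/mol. Two levels with other functionals remain, each with a basis set of its own. One of them yields a 48.1 kcal/mol barrier in electronic energy above the minimum at the reactant end of the path at M06-2X/6-31G(d)//B3LYP-D3(BJ)/def2-SVP in the gas phase. Beside that barrier stands a reaction energy of 23.2 kcal/mol in electronic energy between the minima at the two ends of the path at M06-2X/6-31G(d)//B3LYP-D3(BJ)/def2-SVP in the gas phase. Going from B3LYP-D3(BJ)/def2-SVP to M06-2X/6-31G(d)//B3LYP-D3(BJ)/def2-SVP, in electronic energy in the gas phase, raises the barrier, counted from the minimum at the reactant end of the path, by 8.4 kcal/mol. The other yields a 46.6 kcal/mol barrier in electronic energy above the minimum at the reactant end of the path at ωB97X-D/6-311+G(d,p)//B3LYP-D3(BJ)/def2-SVP in the gas phase. Its companion is a reaction energy of 21.6 kcal/mol in electronic energy between the minima at the two ends of the path at ωB97X-D/6-311+G(d,p)//B3LYP-D3(BJ)/def2-SVP in the gas phase. Going from B3LYP-D3(BJ)/def2-SVP to ωB97X-D/6-311+G(d,p)//B3LYP-D3(BJ)/def2-SVP, in electronic energy in the gas phase, raises the barrier, counted from the minimum at the reactant end of the path, by 7.0 kcal/mol.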